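Let us put the reactant on the board, `[H]/[N:6]=[C:9](/[CH:8]=[C:7](/C)[C:4](C)=[CH2:1])[NH2:2]`, and read the groups off it. C9 carries the imine nitrogen N6 and the amino nitrogen N2. C9 is joined to C8, which bears one hydrogen and is double-bonded to C7. C7 carries a methyl group and is joined to C4. C4 has a methyl group of its own and a double bond to the terminal methylene carbon C1. Next to it we draw the product, `C[C:4]1([NH2:2])[CH2:1][C:7]1(C)[CH:8]=[C:9]=[NH:6]`. There C1, C4 and C7 make a three-membered ring, the amino group sits on C4, and C8, C9 and N6 stand in a cumulated chain.

So we can list what must happen. C7-C1 forms and C4-N2 forms. C9-N2 breaks. C4-C1 drops to a single bond, and C7-C8 drops to a single bond. C9-C8 rises to a double bond. At the transition state the reacting atoms form a ring of six atoms.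

What would one expect from the drawings alone? The forecaster reasoned that every change here costs energy: a small ring is built, the amidine unit is given up for a cumulated one, and a bond to nitrogen is cut and remade elsewhere. It saw nothing in the molecule that would ease this cost, so it expected a very large barrier. For the nitrogen, the forecaster pictured a bridged migration, since a nitrogen with a lone pair should keep contact with both carbons. It therefore expected C4-N2 to change earlier than C9-N2. The forecaster judged the product much less stable than the reactant, so the transition state should sit late and look like the product. The forecaster thought of ring closure and nitrogen shift as distinct motions, so it expected a path in two stages.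

Now we walk the path, and two conventions come before the numbers. For the energies, the level is B3LYP-D3(BJ)/def2-SVP in the gas phase and the energies are given in electronic energy, unless something else is named; a barrier is counted from the minimum at the reactant end of the path. For the bonds, bond orders are Wiberg bond orders in the IAO basis.

We start at the reactant end and ask where N2 stands relative to its two carbons, and where C1 stands relative to C7. In the calculation, 1% into the stretch of the path in which the bonds change, the electronic energy at B3LYP-D3(BJ)/def2-SVP in the gas phase stands at 18.7 kcal/mol above the minimum at the reactant end of the path; C7-C1 is 2.41 Å long (bond order 0.01), C4-N2 is 2.47 Å long (0.04), C9-N2 is 1.44 Å long (1.02).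

How high is the top? The path passes over a barrier in electronic energy above the minimum at the reactant end of the path at B3LYP-D3(BJ)/def2-SVP in the gas phase that comes to 62.1 kcal/mol. A single point on the same geometry yields a barrier in electronic energy above the minimum at the reactant end of the path at ωB97M-V/def2-TZVP//B3LYP-D3(BJ)/def2-SVP in the gas phase that comes to 62.4 kcal/mol. On the height, the blind forecast of 55.0 kcal/mol for the barrier in electronic energy above the minimum at the reactant end of the path at B3LYP-D3(BJ)/def2-SVP in the gas phase lies 7.1 kcal/mol under the calculated value.

Where does that top lie? The transition state comes at 52% of the stretch of the path in which the bonds change. As to its position, the blind forecast that the transition state would be late does not hold: judged by how far the bond changes have come, the transition state is central.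

Next we ask about the two bonds to nitrogen. For the new one, C4-N2 is half changed at 36% of the stretch of the path in which the bonds change. For the old one, C9-N2 is half changed at 77% of that stretch. Concerning the sequence, the blind forecast that C4-N2 would change before C9-N2 along the path holds: along the path C4-N2 changes before C9-N2. For the ring bond against the old nitrogen bond, along the path C7-C1 changes before C9-N2.

And the shape of the path as a whole? The blind forecast that the path would run in two stages does not hold: along the path the bonds change in one stage.

Finally we look beyond the top, at the three-membered ring and at what still ties N2 to C9: 76% into the stretch of the path in which the bonds change, the electronic energy at B3LYP-D3(BJ)/def2-SVP in the gas phase stands at 46.7 kcal/mol above the minimum at the reactant end of the path; C7-C1 is 1.53 Å long (bond order 0.93), C4-N2 is 1.47 Å long (0.96), C9-N2 is 1.71 Å long (0.61).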